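In `C1CC1/[CH:8]=[CH:7]\[O:1][CH2:3][CH:9]=[CH2:2]` the oxygen O1 links two unsaturated units. On one side stands a vinyl ether unit, O1 bonded to C7 and C7 doubly bonded to C8, and C8 carries a cyclopropyl ring. On the other side stands an allyl group, the methylene C3 bonded to O1, then C9, then the terminal methylene C2. The product `C1CC1[C@@H:8]([CH2:2][CH:9]=[CH2:3])[CH:7]=[O:1]` is an aldehyde in which C8 has become a stereocentre bearing the cyclopropyl ring, the formyl carbon C7 and an allyl chain attached through C2. Reading one structure against the other gives the changes. C8-C2 forms and O1-C3 breaks. C7-O1 rises to a double bond, as does C3-C9, whereas C8-C7 drops to a single bond and C9-C2 does likewise. The atoms O1, C7, C8, C2, C9 and C3 are the reacting atoms, and at the transition state they form a ring of six atoms in a chair shape. The cyclopropyl ring itself appears unchanged on both sides of the arrow.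

How high does this one saddle point lie above the reactant? And does the answer depend on the method that evaluates the same geometries, or on a surrounding medium? A convention comes before any number: energies are given in electronic energy at ωB97M-V/def2-TZVP//B3LYP-D3(BJ)/def2-SVP in the gas phase, unless something else is named, and a barrier is counted from the reactant at its lowest located minimum. Under this convention the rearrangement has a barrier in electronic energy above the reactant at its lowest located minimum at ωB97M-V/def2-TZVP//B3LYP-D3(BJ)/def2-SVP in the gas phase that comes to 31.6 kcal/mol.

The same three structures can then be passed through other methods. Set side by side, the barrier in electronic energy above the reactant at its lowest located minimum in the gas phase, always with the saddle point and the minima on both sides as optimised at B3LYP-D3(BJ)/def2-SVP, comes to 26.0 kcal/mol at B3LYP-D3(BJ)/def2-SVP, 28.0 kcal/mol at B3LYP/6-31G(d), 27.8 kcal/mol at PBE0-D3(BJ)/def2-TZVP, 33.0 kcal/mol at ωB97X-D/def2-SVP and 31.6 kcal/mol at ωB97M-V/def2-TZVP. Each value can be set against that of the method used for the geometry itself. For the variant with a Pople basis, in electronic energy in the gas phase, the change from B3LYP-D3(BJ)/def2-SVP to B3LYP/6-31G(d)//B3LYP-D3(BJ)/def2-SVP raises the barrier, counted from the reactant at its lowest located minimum, by 2.0 kcal/mol (this shift includes the effect of dropping the dispersion correction). For another hybrid functional, in electronic energy in the gas phase, the change from B3LYP-D3(BJ)/def2-SVP to PBE0-D3(BJ)/def2-TZVP//B3LYP-D3(BJ)/def2-SVP raises the barrier, counted from the reactant at its lowest located minimum, by 1.8 kcal/mol. With a range-separated functional, in electronic energy in the gas phase, the change from B3LYP-D3(BJ)/def2-SVP to ωB97X-D/def2-SVP//B3LYP-D3(BJ)/def2-SVP raises the barrier, counted from the reactant at its lowest located minimum, by 7.0 kcal/mol.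

What does a continuum around the molecule do to the barrier? For the first model of toluene, going from the gas phase to a conductor-like polarizable continuum model of toluene at B3LYP-D3(BJ)/def2-SVP, in electronic energy, moves the barrier, counted from the reactant at its lowest located minimum, by 0.5 kcal/mol, which counts as about the same. In the second model of that solvent, going from the gas phase to the SMD (solvation model based on density) continuum model of toluene at B3LYP-D3(BJ)/def2-SVP, in electronic energy, moves the barrier, counted from the reactant at its lowest located minimum, by 0.1 kcal/mol, which counts as about the same. Turning to acetonitrile, going from the gas phase to a conductor-like polarizable continuum model of acetonitrile at B3LYP-D3(BJ)/def2-SVP, in electronic energy, moves the barrier, counted from the reactant at its lowest located minimum, by 0.9 kcal/mol, which counts as about the same. Finally, going from the gas phase to the SMD (solvation model based on density) continuum model of acetonitrile at B3LYP-D3(BJ)/def2-SVP, in electronic energy, moves the barrier, counted from the reactant at its lowest located minimum, by 0.2 kcal/mol, which counts as about the same.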